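`c1ccc([N-:7][N+:9]#[CH:5])cc1.CS[C:2]#[C:3]C`

We have to make two new bonds, C5-C2 and N7-C3, and we can read both off the drawing: `c1ccc([N-:7][N+:9]#[CH:5])cc1.CS[C:2]#[C:3]C>>CS[c:2]1[cH:5][n:9][n:7](-c2ccccc2)[c:3]1C`. Nothing has to come apart completely: C5-N9 and C2-C3 are drawn as triple bonds on the left, and on the right both pairs of atoms are still joined, now as ring bonds. Let us walk round the molecules. On the left, C5 carries a hydrogen, N9 carries the formal plus charge, and N7 carries the formal minus charge and the phenyl ring. In the other partner, C2 bears the methylthio group and C3 the methyl group. On the right, the five atoms C2, C5, N9, N7 and C3 make up one ring. At the transition state the reacting atoms form a ring of five atoms as well. The step drawn here, read from left to right, is a 1,3-dipolar cycloaddition of a nitrile imine to an alkyne.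

What do we mean by the height of this one saddle point? In which kind of energy do we quote it, and from which starting point do we count? We take these choices in turn.

Let us fix our convention before any energy goes on the board: here the level is ωB97M-V/def2-TZVP//B3LYP-D3(BJ)/def2-SVP in the gas phase, energies are told in electronic energy and a barrier is measured from the separated molecules, save where something else is named. The bare electronic energy of the saddle point gives us a barrier of 7.9 kcal/mol at ωB97M-V/def2-TZVP//B3LYP-D3(BJ)/def2-SVP in the gas phase, in electronic energy, above the separated molecules. Zero-point energy comes next, and with it we write a barrier of 8.7 kcal/mol at ωB97M-V/def2-TZVP//B3LYP-D3(BJ)/def2-SVP in the gas phase, in electronic energy with zero-point energy, above the separated molecules. The enthalpy of activation is the difference in enthalpy between the transition state and the starting molecules, the heat taken up on reaching the saddle point at constant pressure. For the enthalpy we write a barrier of 8.4 kcal/mol at ωB97M-V/def2-TZVP//B3LYP-D3(BJ)/def2-SVP in the gas phase, in enthalpy, above the separated molecules. Free energy in the harmonic treatment brings us to a barrier of 21.6 kcal/mol at ωB97M-V/def2-TZVP//B3LYP-D3(BJ)/def2-SVP in the gas phase, in free energy (harmonic, 1 atm), above the separated molecules. With the low modes treated after Grimme, the calculation places the saddle point at a barrier of 22.4 kcal/mol at ωB97M-V/def2-TZVP//B3LYP-D3(BJ)/def2-SVP in the gas phase, in free energy (low modes after Grimme, 1 atm), above the separated molecules. The standard state is the remaining choice on this row. Changing it in the Grimme treatment yields a barrier of 20.5 kcal/mol at ωB97M-V/def2-TZVP//B3LYP-D3(BJ)/def2-SVP in the gas phase, in free energy (low modes after Grimme, 1 M), above the separated molecules. In the harmonic treatment, the same change yields a barrier of 19.7 kcal/mol at ωB97M-V/def2-TZVP//B3LYP-D3(BJ)/def2-SVP in the gas phase, in free energy (harmonic, 1 M), above the separated molecules.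

So far every number has been counted from the separated molecules. The reactant end of the path is a minimum of its own, however: the two partners form a complex there. Where does the count start if we take that complex as zero? In electronic energy we now read a barrier of 13.6 kcal/mol at ωB97M-V/def2-TZVP//B3LYP-D3(BJ)/def2-SVP in the gas phase, in electronic energy, above the complex of the two partners. With the Grimme treatment of the low modes, the count from the same complex is a barrier of 14.9 kcal/mol at ωB97M-V/def2-TZVP//B3LYP-D3(BJ)/def2-SVP in the gas phase, in free energy (low modes after Grimme, 1 atm), above the complex of the two partners. How far apart do the two zeros lie? Counted from the complex of the two partners the barrier in electronic energy at B3LYP-D3(BJ)/def2-SVP in the gas phase is 7.6 kcal/mol higher than counted from the separated molecules. The depth of the complex is no sharp number here: in a double-zeta basis close partners borrow each other's basis functions, and that lowers both the complex and the transition state by a few kcal/mol against the separated molecules.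

That leaves the other end of the path: where does the step lead? The step has a -97.5 kcal/mol reaction energy at B3LYP-D3(BJ)/def2-SVP in the gas phase, in electronic energy, between the minima at the two ends of the path. The same step has a -102.7 kcal/mol reaction energy at ωB97M-V/def2-TZVP//B3LYP-D3(BJ)/def2-SVP in the gas phase, in electronic energy, between the minima at the two ends of the path.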